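The bonds to be made and broken are read from the labelled reaction `C/[N:3]=[N+:8](\C)[N-:6]C(=O)C(F)(F)F.C1C[CH:4]=[CH:9]O1>>C[N:3]1[N:8](C)[N:6](C(=O)C(F)(F)F)[C@H:4]2CCO[C@@H:9]12`. As drawn, from left to right, this step is a 1,3-dipolar cycloaddition of an azimine to an alkene. Two bonds have to form, N3-C9 and N6-C4, and none breaks outright as drawn. Of the bonds already present, N3-N8 drops to a single bond and C9-C4 drops to a single bond, while N8-N6 is drawn as a single bond on both sides. The azimine `C/[N:3]=[N+:8](\C)[N-:6]C(=O)C(F)(F)F` is an open chain of three nitrogen atoms, N3, N8 and N6. N3 is a terminal atom of this chain and carries one methyl group. N8, the central atom, carries the second methyl group and the formal positive charge. N6, the other terminal atom, carries the formal negative charge and a trifluoroacetyl group, attached through its carbonyl carbon. The alkene `[CH:4]1=[CH:9]OCC1` is a five-membered cyclic ether whose ring holds one oxygen atom, two methylene groups and the two carbons of the double bond C9-C4. C9 is bonded to the ring oxygen and carries one hydrogen. C4 is bonded to a ring methylene group and also carries one hydrogen. The new bonds therefore join the methyl-bearing end of the chain to the carbon on oxygen, and the acylated end to the carbon on the methylene group. The product `C[N:3]1[C@@H:9]2OCC[C@@H:4]2[N:6](C(=O)C(F)(F)F)[N:8]1C` has a new five-membered ring of N3, N8, N6, C4 and C9, fused to the oxygen ring along C4-C9. Its three nitrogen atoms carry no formal charge, and C4 and C9 are now stereocentres, each still bearing its hydrogen. Counted from the separated molecules: electronic energies, gas phase, geometries from B3LYP-D3(BJ)/def2-SVP throughout. This step's barrier reads 14.2 kcal/mol at M06-2X/def2-TZVP and 12.4 kcal/mol at ωB97M-V/def2-TZVP, a move by -1.8 kcal/mol. For that change the class's median is -0.6 kcal/mol over 154 steps computed alike; eight of ten lie between -1.4 kcal/mol and +0.2 kcal/mol; this step lies under the lower end of that span. The barrier at M06-2X/def2-TZVP with the class's median added came within 0.8 kcal/mol of the barrier at ωB97M-V/def2-TZVP in eight of ten or more of these steps: allow for as much on a next step of the class. Tried on this step: 13.6 kcal/mol expected, 12.4 kcal/mol found at ωB97M-V/def2-TZVP: off by 1.2 kcal/mol, outside the allowance.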